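`N#C[C@@H]1[N:6]2CC[C@H:4]12`

The bonds to be made and broken involve N6, C4 and H4, the hydrogen that starts on C4, in `N#C[C@@H]1[N:6]2CC[C@H:4]12>>N#C[C@@H]1[NH+:6]2CC[C-:4]12`.

A class here gathers steps in which the same bonds change; in this step a hydrogen-nitrogen bond forms and a carbon-hydrogen bond breaks; its fellow members are steps that start from one molecule, from two public data sets, recomputed here. For the class it counts which bonds change and which of them share an atom, nothing else in the molecule; no member has more than 9 non-hydrogen atoms.

N6-H4 is the bond to be made and C4-H4 the bond to be broken, and H4 is the atom common to both. The reactant is a neutral bicycle of five ring atoms, with a cyano group as its one substituent. A three-membered ring and a four-membered ring share one bond in it. The three-membered ring consists of a nitrogen and two carbons; the four-membered ring consists of the same nitrogen, one of those carbons and two methylene groups. N6 is that nitrogen, and C4 is the carbon that belongs to both rings with it. N6 is bonded to C4, to a methylene carbon and to the ring carbon that bears the cyano group, and it is uncharged in the reactant. C4 is bonded to H4, to N6, to the cyano-bearing carbon and to the other methylene carbon. In the product, N6 bears the former H4 and a positive charge, and C4 bears a negative charge.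

In this class one molecule passes through the saddle point; level, geometries and harmonic frequencies: B3LYP-D3(BJ)/def2-SVP; an ideal gas, 298.15 K, 1 atm; barriers count from the minimum at the reactant end of the path. From electronic to Gibbs free energy a barrier adds three changes: zero-point energy, thermal enthalpy, and entropy times minus the temperature. This step has an electronic barrier of 62.9 kcal/mol; in free energy it stands at 59.9 kcal/mol: a correction of -3.0 kcal/mol. The class is counted over 197 steps: their median correction is -3.7 kcal/mol, and four in five of them fall between -4.4 kcal/mol and -3.0 kcal/mol; the step told here lies at the upper end of that range. An estimate for a further step of the class: its electronic barrier with 3.7 kcal/mol taken off, give or take 0.7 kcal/mol; at least four counted steps in five bear that out. Checked on this step itself: 59.2 kcal/mol from the rule, 59.9 kcal/mol from the calculation, a distance of 0.7 kcal/mol, inside the margin.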